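`COC(=O)C[C:1](=[CH2:9])[CH2:5][S@@:6](C)=[O:2]>>COC(=O)C[C:1]([CH2:9][O:2][S:6]C)=[CH2:5]`

`CC(=O)N(C)[C:1](=[CH2:9])[CH2:5][S@@:6](C)=[O:2]>>CC(=O)N(C)[C:1]([CH2:9][O:2][S:6]C)=[CH2:5]`

The two reactions drawn here belong to one class: read from left to right, each is a [2,3]-sigmatropic rearrangement of an allylic sulfoxide or selenoxide (the Mislow-Evans type).

The single change between the two structures sits on C1: the (methoxycarbonyl)methyl member carries a methylene carbon linked to a methyl ester there, and the acetyl(methyl)amino member carries a nitrogen bearing a methyl group and an acetyl group. The rest of the skeleton is common to both. C1 is double-bonded to the terminal methylene carbon C9 and singly bonded to the methylene carbon C5. C5 holds the sulfur S6, which carries a methyl group and the oxygen O2. In both reactions, the new bond C9-O2 forms and C5-S6 breaks. C1-C5 rises to a double bond, C9-C1 drops to a single bond, and S6-O2 drops to a single bond. The reacting atoms C1, C5, S6, O2 and C9 form a ring of five atoms at the transition state. C1 itself stands in neither of the bonds that form or break: the varied group is next to C9, where the new bond forms, and next to C5, where the old one breaks. Each product has its group still on C1, with C5 now the terminal methylene carbon. C9 is bound to O2, and O2 to S6, which carries the methyl group.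

Gaps of 1.0 kcal/mol or less are left uncalled; either member's barrier starts from the reactant at its lowest located minimum; the barriers are given at B3LYP-D3(BJ)/def2-SVP, in the gas phase, all of them; no structure is optimised anew for the other kind of energy: geometries and harmonic frequencies are those of B3LYP-D3(BJ)/def2-SVP; a free energy here means 298.15 K and an ideal gas at 1 atm for every molecule.

For the (methoxycarbonyl)methyl member the barrier in electronic energy is 15.8 kcal/mol, for the acetyl(methyl)amino member it is 14.9 kcal/mol; the gap, 0.9 kcal/mol, is too close to call.

In free energy the calculation gives 16.2 kcal/mol for the (methoxycarbonyl)methyl member and 14.1 kcal/mol for the acetyl(methyl)amino member, a gap of 2.1 kcal/mol with the acetyl(methyl)amino member as the lower.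

The (methoxycarbonyl)methyl member's barrier moves by +0.4 kcal/mol from electronic energy to free energy, the acetyl(methyl)amino member's by -0.8 kcal/mol; the gap between the two, counted as the acetyl(methyl)amino member's barrier less the (methoxycarbonyl)methyl member's, changes from -0.9 kcal/mol to -2.1 kcal/mol, by 1.2 kcal/mol.

Taking the counted pairs of the class together, 156 pairs of 125 reactions, a single barrier moves by a median of 0.3 kcal/mol, the gap of a pair by a median of 0.4 kcal/mol, signs left aside; eight of ten gaps stay within 0.9 kcal/mol; where the gap is called in electronic energy, in 86 pairs, the order holds in free energy in 76, turns in none and is too close to call in 10; this pair is one of those counted.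

For a further pair of this class, the gap in free energy is estimated as the gap in electronic energy, plus or minus 0.9 kcal/mol in eight cases of ten; a barrier's own median move, 0.3 kcal/mol, does not exceed a gap's 0.4 kcal/mol; these numbers are on the change of the kind of energy alone, not on how true the harmonic treatment is.

This pair's gap moves by 1.2 kcal/mol, beyond the allowance of 0.9 kcal/mol; the order of the two is too close to call in electronic energy and called in free energy, with the acetyl(methyl)amino member the lower.

How often such an estimate holds was counted on some computed cases of the class; for further cases it may hold less often.

B3LYP-D3(BJ)/def2-SVP puts the electronic barriers too low: on the same geometries ωB97M-V/def2-TZVP gives 29.9 kcal/mol for the (methoxycarbonyl)methyl member and 26.9 kcal/mol for the acetyl(methyl)amino member. By those values the acetyl(methyl)amino member has the lower barrier.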